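`[H]/N=[CH:6]\[N:7](C)[C:2](O)=[O:3]`

The bonds to be made and broken, C6-O3 and N7-C6, stand in the reaction `[H]/N=[CH:6]\[N:7](C)[C:2](O)=[O:3]>>[H]/N=[CH:6]\[O:3]/[C:2](O)=[N:7]/C`. What changes in this step is this: a carbon-oxygen bond forms, a carbon-nitrogen bond breaks, a carbon-nitrogen single bond becomes a double bond and a carbon-oxygen double bond becomes a single bond; the class of this step holds steps that start from one molecule, taken from two public data sets and computed anew, that share one pattern of such changes with it. The sorting looks at the changing bonds and at which of them share an atom, at nothing beyond in the molecule; the members hold up to 10 non-hydrogen atoms.

The reactant is one neutral molecule built round N7, a nitrogen with three carbon neighbours: a methyl group, C6 and C2. C6 carries one hydrogen and a double bond to an imine nitrogen, which bears a hydrogen of its own. C2 is a carbonyl carbon: it carries a hydroxyl group, a double bond to O3 and a single bond to N7. O3 is a terminal oxygen, bonded to C2 alone. The chain O3, C2, N7, C6 joins the two atoms of the new bond, with C2 and N7 between them. The reacting atoms at the saddle point are these four, and there they form a ring of four atoms. On the way to the product, C6-O3 forms and N7-C6 breaks; N7-C2 rises to a double bond and C2-O3 drops to a single bond. The product is an open chain in which O3 bridges C2 and C6: C6 now bears O3 in place of N7, C2 bears O3 by a single bond and N7 by a double bond, and N7, with two neighbours, carries the methyl group.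

Measured from the minimum at the reactant end of the path, the two barriers share one level, B3LYP-D3(BJ)/def2-SVP, which also gave geometries and harmonic frequencies; the gas counts as ideal, 1 atm, 298.15 K; in this class one molecule passes through the saddle point. To the electronic barrier are added the changes in zero-point energy and thermal enthalpy and the entropy term, which is minus the temperature times the change in entropy. -3.0 kcal/mol: that is the correction of this step, whose barrier is 56.4 kcal/mol in electronic energy and 53.4 kcal/mol in free energy. By itself the entropy term is -0.5 kcal/mol: on one molecule's way to the saddle point, translation and nearly all rotation stay as they were. 111 steps of the class are counted: their median correction is -2.3 kcal/mol, and four of five run from -3.1 kcal/mol to -1.1 kcal/mol; this step's correction lies inside that range. A margin of 1.2 kcal/mol around the electronic barrier less 2.3 kcal/mol took in at least four in five of these steps: keep it for a further step. 56.4 kcal/mol less 2.3 kcal/mol leaves 54.1 kcal/mol; computed: 53.4 kcal/mol; the gap, 0.7 kcal/mol, lies inside the margin.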